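`FC(F)(F)[C:7]([CH:2]=[CH2:6])=[CH2:8].C/[CH:3]=[CH:5]/[N+](=O)[O-]`

Question: what does replacing the methyl group on C7 of the diene by a trifluoromethyl group do to the barrier of its cycloaddition with a nitroalkene?

Start from the drawn structures. The trifluoromethyl member is `FC(F)(F)[C:7]([CH:2]=[CH2:6])=[CH2:8].C/[CH:3]=[CH:5]/[N+](=O)[O-]>>C[C@H:3]1[CH2:6][CH:2]=[C:7](C(F)(F)F)[CH2:8][C@@H:5]1[N+](=O)[O-]`, with the diene `[CH2:6]=[CH:2][C:7](=[CH2:8])C(F)(F)F`; the methyl member uses `[CH2:6]=[CH:2][C:7](=[CH2:8])C` and the same nitroalkene `C/[CH:3]=[CH:5]/[N+](=O)[O-]`. In both, C6-C3 forms and C8-C5 forms, and a six-membered ring closes. The varied group sits on C7, an inner carbon of the diene. C7 takes no new bond itself; it is joined directly to C8, one of the two diene ends. On the other molecule, C5 bears the nitro group and C3 bears a methyl group.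

The forecaster reasoned that the nitro group would leave the alkene short of electrons and that the diene would have to supply them. It reasoned that a methyl group on C7 should push the occupied frontier orbital of the diene up and strengthen its interaction with C3 and C5. The forecaster thought that a trifluoromethyl group would pull density away and make the diene a poorer partner. The methyl member was therefore expected to have the lower barrier, with a clear gap between the two.

A word on conventions: unless something else is named, an energy here is an electronic energy at ωB97M-V/def2-TZVP on geometries from B3LYP-D3(BJ)/def2-SVP in the gas phase, and a barrier is counted from the separated molecules. On the order of the two barriers, the blind forecast that the methyl member would have the lower barrier does not hold: the barrier in electronic energy above the separated molecules at ωB97M-V/def2-TZVP//B3LYP-D3(BJ)/def2-SVP in the gas phase for the methyl member, 18.6 kcal/mol, is higher than that for the trifluoromethyl member, 15.8 kcal/mol. The blind forecast of 3.5 kcal/mol for the gap by which the methyl member would lie below the other, both barriers taken in electronic energy above the separated molecules at ωB97M-V/def2-TZVP//B3LYP-D3(BJ)/def2-SVP in the gas phase, came out 6.3 kcal/mol too large. Stated from one member to the other, the barrier in electronic energy above the separated molecules at ωB97M-V/def2-TZVP//B3LYP-D3(BJ)/def2-SVP in the gas phase of the trifluoromethyl member lies 2.8 kcal/mol below that of the methyl member.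

Now the two transition states, each a ring of six reacting atoms in the exo arrangement. For what follows, the bond orders are of Wiberg's kind, in the IAO basis and the charges are IAO charges, at B3LYP-D3(BJ)/def2-SVP. In position along the path, the transition state is early in both members. Across the forming bonds and the four reacting ends, the two members are about the same in the mean share of their change in bond order that the two forming bonds have made, the charge on C6, the charge on C8, the charge on C3 and the charge on C5, all at the transition state. On how evenly the bonds change, the synchronicity at the transition state of the methyl member, 0.80, is smaller than that at the transition state of the trifluoromethyl member, 0.88. Where the step ends, the reaction energy in electronic energy between the separate, relaxed molecules of the two sides at ωB97M-V/def2-TZVP//B3LYP-D3(BJ)/def2-SVP in the gas phase for the trifluoromethyl member, -51.6 kcal/mol, is lower than that for the methyl member, -49.7 kcal/mol. At the level of the geometries themselves, the barrier in electronic energy above the separated molecules at B3LYP-D3(BJ)/def2-SVP in the gas phase for the trifluoromethyl member, 8.5 kcal/mol, is lower than that for the methyl member, 11.5 kcal/mol.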